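`C/[CH:1]=[CH:8]\C.O=[N+]([O-])c1ccc([C:7](=[O:10])[O:9][OH:2])cc1`

I start with what is drawn. C1 and C8 each carry one methyl group and one hydrogen, and the two methyl groups stand cis across the double bond. O2 carries H2 and is bonded to O9. O9 is bonded to C7, which also holds O10 as a carbonyl oxygen. C7 stands on a benzene ring with a nitro group para to it. The whole step as drawn is `C/[CH:1]=[CH:8]\C.O=[N+]([O-])c1ccc([C:7](=[O:10])[O:9][OH:2])cc1>>C[C@@H:1]1[C@H:8](C)[O:2]1.O=[N+]([O-])c1ccc([C:7]([OH:10])=[O:9])cc1`.

As drawn, from left to right, this step is an epoxidation of an alkene by a peracid (the Prilezhaev reaction).

I read the changes off the two sides. C1-O2, C8-O2 and H2-O10 form. O2-H2 and O2-O9 break. C1-C8 drops to a single bond. C7-O10 drops to a single bond. O9-C7 rises to a double bond.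

Now for what one would expect from these structures. The forecaster reasoned that the two methyl groups would stabilise the positive charge developing on the alkene carbons. It reasoned that the nitro group would make O2 more electrophilic and the departing fragment a better leaving group. Both effects should keep the barrier down. The forecaster reasoned that trading a weak oxygen-oxygen bond for two strong carbon-oxygen bonds would release energy. The new three-membered ring should cost less than that gain.

The height of the barrier comes next. What follows is electronic energy at ωB97M-V/def2-TZVP on geometries from B3LYP-D3(BJ)/def2-SVP in the gas phase, with each barrier counted from the separated molecules, wherever nothing else is named. For the bare saddle point, I take a barrier that comes to 17.6 kcal/mol above the separated molecules, in electronic energy at ωB97M-V/def2-TZVP//B3LYP-D3(BJ)/def2-SVP in the gas phase. The blind forecast of 15.0 kcal/mol for the barrier in electronic energy above the separated molecules at ωB97M-V/def2-TZVP//B3LYP-D3(BJ)/def2-SVP in the gas phase was 2.6 kcal/mol too low.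

I go on to the other kinds of energy, one at a time. Zero-point energy is the vibrational energy that a molecule keeps even at absolute zero. With that term included, I have a barrier that comes to 17.5 kcal/mol above the separated molecules, in electronic energy with zero-point energy at ωB97M-V/def2-TZVP//B3LYP-D3(BJ)/def2-SVP in the gas phase. Enthalpy comes next, and the calculation has a barrier that comes to 17.5 kcal/mol above the separated molecules, in enthalpy at ωB97M-V/def2-TZVP//B3LYP-D3(BJ)/def2-SVP in the gas phase. Then I turn to free energy, where I find a barrier that comes to 28.1 kcal/mol above the separated molecules, in free energy (harmonic, 1 atm) at ωB97M-V/def2-TZVP//B3LYP-D3(BJ)/def2-SVP in the gas phase. The treatment of the low modes brings a barrier that comes to 29.6 kcal/mol above the separated molecules, in free energy (low modes after Grimme, 1 atm) at ωB97M-V/def2-TZVP//B3LYP-D3(BJ)/def2-SVP in the gas phase. The standard state is the remaining choice. For the harmonic treatment, I note a barrier that comes to 26.2 kcal/mol above the separated molecules, in free energy (harmonic, 1 M) at ωB97M-V/def2-TZVP//B3LYP-D3(BJ)/def2-SVP in the gas phase. For the Grimme treatment, I note a barrier that comes to 27.8 kcal/mol above the separated molecules, in free energy (low modes after Grimme, 1 M) at ωB97M-V/def2-TZVP//B3LYP-D3(BJ)/def2-SVP in the gas phase.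

Now I move the zero. The two partners can meet in a complex, and the count can start there. The climb from that point is a barrier that comes to 22.2 kcal/mol above the complex of the two partners, in electronic energy at ωB97M-V/def2-TZVP//B3LYP-D3(BJ)/def2-SVP in the gas phase. In free energy, I write down a barrier that comes to 22.9 kcal/mol above the complex of the two partners, in free energy (low modes after Grimme, 1 M) at ωB97M-V/def2-TZVP//B3LYP-D3(BJ)/def2-SVP in the gas phase.

Where does the step lead? The step has a reaction energy that comes to -53.7 kcal/mol between the separate, relaxed molecules of the two sides, in electronic energy at ωB97M-V/def2-TZVP//B3LYP-D3(BJ)/def2-SVP in the gas phase. The blind forecast of -47.0 kcal/mol for the reaction energy in electronic energy between the separate, relaxed molecules of the two sides at ωB97M-V/def2-TZVP//B3LYP-D3(BJ)/def2-SVP in the gas phase was 6.7 kcal/mol too high. The path has a reaction energy that comes to -61.0 kcal/mol between the minima at the two ends of the path, in electronic energy at ωB97M-V/def2-TZVP//B3LYP-D3(BJ)/def2-SVP in the gas phase. The path shows a reaction energy that comes to -62.0 kcal/mol between the minima at the two ends of the path, in electronic energy at B3LYP-D3(BJ)/def2-SVP in the gas phase.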